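Start with what you can read off the drawing, the groups on and next to the reacting atoms: `C[C:6]1=[CH:11][CH:3]=[C:5](c2ccco2)[CH2:13][CH2:10]1.Cl[C:8]#[CH:4]>>C[c:6]1[cH:11][cH:3][c:5](-c2ccco2)[cH:13][cH:10]1.Cl[CH:8]=[CH2:4]`. As drawn, from left to right, this step is a transfer of two hydrogens from a cyclohexadiene to an alkyne, drawn as one step. What do you see on the left? A ring of six carbons, with the ring double bonds C6-C11 and C3-C5 and the single bond C11-C3 between them. C6 carries a methyl group, and C5 carries a furan ring, bound through the furan carbon next to its oxygen. Where are the hydrogens that travel? They sit on the two ring methylene groups, C13 and C10, which are bonded to each other: C13 stands next to the furan-bearing C5, and C10 stands next to the methyl-bearing C6. Of the two hydrogens on each methylene group, the one that travels is called H13 on C13 and H10 on C10. And the partner? An alkyne with the carbon-carbon triple bond C4-C8, where C8 carries chlorine and C4 carries a hydrogen. Which bonds change? H13-C13 breaks and H13-C4 forms, at the alkyne carbon with the hydrogen. C10-H10 breaks and H10-C8 forms, at the alkyne carbon with the chlorine. What is new in the products? The six carbons now make a benzene ring, with one hydrogen each on C13 and C10. C4-C8 is a double bond, C8 bears chlorine and the former H10, and C4 bears two hydrogens, the former H13 among them.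

The two barriers told here count from the separated molecules; in this class two molecules meet at the saddle point; all at B3LYP-D3(BJ)/def2-SVP, geometries and harmonic frequencies too, as ideal gases at 298.15 K and 1 atm each. From electronic to Gibbs free energy a barrier adds three changes: zero-point energy, thermal enthalpy, and entropy times minus the temperature. This step shows 22.2 kcal/mol as electronic barrier and 29.6 kcal/mol in free energy, hence a correction of +7.4 kcal/mol. Taken alone the entropy term amounts to +10.9 kcal/mol; joining two freely moving molecules into one unit at the saddle point trades translation and rotation for vibration. The median of the corrections over 46 counted steps of this class is +7.6 kcal/mol; between +7.1 kcal/mol and +9.1 kcal/mol lie four of five; the step told here lies inside that range. With only the electronic barrier of a further step in hand: add 7.6 kcal/mol, keep 1.5 kcal/mol as margin; at least four of five counted steps lay inside. Here: 22.2 kcal/mol plus 7.6 kcal/mol makes 29.8 kcal/mol, against 29.6 kcal/mol computed: 0.2 kcal/mol apart, inside the margin. B3LYP-D3(BJ)/def2-SVP puts this step's electronic barrier too low: on the same geometries ωB97M-V/def2-TZVP gives 33.3 kcal/mol.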